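On seeing `C1CC1/[CH:4]=[S+:2]/[O-:6].FC(F)(F)[C:5]#[CH:7]>>FC(F)(F)[C:5]1=[CH:7][O:6][S:2][C@@H:4]1C1CC1`, the forecaster reasoned that the trifluoromethyl group on C5 would pull electron density out of the alkyne. It thought this would make the empty orbital of the alkyne a good partner for the dipole.

As drawn, from left to right, this step is a 1,3-dipolar cycloaddition of a sulfine (a thiocarbonyl oxide) to an alkyne.

Partner A is `[O-:6]/[S+:2]=[CH:4]/C1CC1`, which bears S2, C4 and O6, and partner B is `[CH:7]#[C:5]C(F)(F)F`, which bears C5 and C7.

What can be read off the drawing? S2 carries C4 and O6, and C4 carries the cyclopropyl ring. The alkyne has its trifluoromethyl group on C5, and C7 is its bare terminal carbon. The bonds C4-C5 and O6-C7 form, and a ring of five atoms closes. C4-S2 drops to a single bond, and the triple bond C5-C7 becomes the double bond of the ring.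

Which contact should be the shorter one? The forecaster pictured O6 as the more nucleophilic end of the dipole. It thought the larger lobe of the empty alkyne orbital would lie on C7. It reasoned that C4 would still be the softer, more covalent end, and that the oxygen contact would stay looser at the saddle point. The forecaster expected C4-C5 to be slightly shorter than O6-C7 at the saddle point.

What should the climb cost? The forecaster reasoned that the activated alkyne would keep the intrinsic climb in check. It expected the bending of the alkyne to add cost. It thought the lost freedom of two molecules would add more. From these costs the forecaster inferred a figure for the barrier above the preformed complex.

Where on the path should the saddle point lie? The forecaster expected the transition state to be central, roughly midway between complex and product.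

Now the optimised structure. Along the path the bonds change in one stage. The saddle point carries a single imaginary frequency of 409i cm-1, and O6-C7 makes up 59% of the stretching of the two forming bonds in the imaginary mode.

How long is the carbon contact? The calculation has a C4-C5 distance of 2.39 Å at the transition state. The forecast of 2.20 Å for C4-C5 is 0.19 Å shorter than the calculated value. The path ends with a C4-C5 distance of 1.52 Å at the product end of the path.

And the oxygen contact? The computed saddle point has an O6-C7 distance of 2.00 Å at the transition state. The forecast of 2.40 Å for O6-C7 is 0.40 Å longer than the calculated value. The forecast that C4-C5 would be the shorter contact at the saddle point does not hold: O6-C7 is the shorter one. The path closes with an O6-C7 distance of 1.34 Å at the product end of the path.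

How high is the saddle point? Energies are given in free energy (low modes after Grimme, 1 atm) at ωB97M-V/def2-TZVP//B3LYP-D3(BJ)/def2-SVP in the gas phase, unless something else is named, and a barrier is counted from the complex of the two partners. The first thing to ask is what each partner pays. The electronic distortion energy of partner A at B3LYP-D3(BJ)/def2-SVP in the gas phase, 10.5 kcal/mol, and that of partner B, 11.0 kcal/mol, are about the same. The 10.5 kcal/mol of electronic energy to distort partner A, the 11.0 kcal/mol of electronic energy to distort partner B and the electronic interaction energy of -15.8 kcal/mol between them add up to the barrier of 5.7 kcal/mol in electronic energy above the separated molecules at B3LYP-D3(BJ)/def2-SVP in the gas phase. Next comes a barrier of 23.6 kcal/mol in free energy (low modes after Grimme, 1 atm) above the complex of the two partners at ωB97M-V/def2-TZVP//B3LYP-D3(BJ)/def2-SVP in the gas phase. The blind forecast of 22.0 kcal/mol for the barrier in free energy (low modes after Grimme, 1 atm) above the complex of the two partners at ωB97M-V/def2-TZVP//B3LYP-D3(BJ)/def2-SVP in the gas phase lies 1.6 kcal/mol under the calculated value and counts as a hit.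

What lies beyond the saddle point? The step ends with a reaction energy in free energy (low modes after Grimme, 1 atm) between the minima at the two ends of the path at ωB97M-V/def2-TZVP//B3LYP-D3(BJ)/def2-SVP in the gas phase that comes to -48.6 kcal/mol.

How far have the bonds come at the saddle point? The bond orders are of Wiberg's kind, in the IAO basis and the charges are IAO charges, at B3LYP-D3(BJ)/def2-SVP. The new contacts show C4-C5 with a bond order of 0.26 at the transition state and O6-C7 with a bond order of 0.36. The bonds of the partners show C4-S2 with a bond order of 1.37, C5-C7 with a bond order of 2.47 and O6-S2 with a bond order of 1.12. Between the molecules, partner A has given up 0.09 e of charge at the transition state, and partner B has taken up 0.09 e of charge at the transition state. C4-C5 stands at 26% of its change in bond order at the transition state, and O6-C7 stands at 31% of its change in bond order. On average the two forming bonds stand at 28% of their change in bond order. The blind forecast that the transition state would be central does not hold: this is an early transition state.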